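Student: What is the barrier of this step, and can one number stand for it?

Tutor: Begin with the ring of six reacting atoms at the transition state of `Br[c:1]1[cH:2][cH:6]o[cH:8]1.N#CC/[N:7]=[CH:4]/c1ccccc1>>N#CC[N:7]1[C@@H:8]2O[C@@H:6]([CH:2]=[C:1]2Br)[C@H:4]1c1ccccc1`. The partner `Br[c:1]1[cH:2][cH:6]o[cH:8]1` supplies C8, C1, C2 and C6, and the partner `N#CC/[N:7]=[CH:4]/c1ccccc1` supplies N7 and C4. Two bonds form, C6-C4 and C8-N7. C2-C1 rises to a double bond, C6-C2 and C1-C8 each drop to a single bond, and C4-N7 drops to a single bond. Bromine stays on C1, the phenyl group stays on C4, and the oxygen stays bonded to C6 and C8, so in the product it bridges those two carbons. The transition state is endo, with the phenyl group as the reference group. The step drawn here, read from left to right, is a hetero-Diels-Alder reaction of a diene with a heterodienophile.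

So what is open? How high does the saddle point lie, which kind of energy is being quoted, and from which starting point is it counted? We need a convention before any number: the level is ωB97M-V/def2-TZVP//B3LYP-D3(BJ)/def2-SVP in the gas phase, the energies are given in electronic energy and a barrier is counted from the separated molecules, unless something else is named. On that footing, the calculation places the saddle point at a 29.2 kcal/mol barrier in electronic energy above the separated molecules at ωB97M-V/def2-TZVP//B3LYP-D3(BJ)/def2-SVP in the gas phase.

Now walk from one kind of energy to the next, keeping the same structures in view. The first stop is a 30.3 kcal/mol barrier in electronic energy with zero-point energy above the separated molecules at ωB97M-V/def2-TZVP//B3LYP-D3(BJ)/def2-SVP in the gas phase. Next comes a 29.7 kcal/mol barrier in enthalpy above the separated molecules at ωB97M-V/def2-TZVP//B3LYP-D3(BJ)/def2-SVP in the gas phase. The walk then reaches a 44.2 kcal/mol barrier in free energy (harmonic, 1 atm) above the separated molecules at ωB97M-V/def2-TZVP//B3LYP-D3(BJ)/def2-SVP in the gas phase.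

One more treatment needs a word of explanation. The treatment of low modes after Grimme gives each vibration an entropy between that of a harmonic oscillator and that of a free rotor, closer to the rotor the softer the vibration, while zero-point energy and enthalpy stay harmonic. Applied to this saddle point, it yields a 45.1 kcal/mol barrier in free energy (low modes after Grimme, 1 atm) above the separated molecules at ωB97M-V/def2-TZVP//B3LYP-D3(BJ)/def2-SVP in the gas phase.

The standard state is the last setting on our walk. Changing it in the harmonic treatment brings us to a 42.3 kcal/mol barrier in free energy (harmonic, 1 M) above the separated molecules at ωB97M-V/def2-TZVP//B3LYP-D3(BJ)/def2-SVP in the gas phase. Changing it in the treatment after Grimme brings us to a 43.2 kcal/mol barrier in free energy (low modes after Grimme, 1 M) above the separated molecules at ωB97M-V/def2-TZVP//B3LYP-D3(BJ)/def2-SVP in the gas phase.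

Every barrier so far starts from the separated molecules. The two partners also form a complex, and that complex is a second place to start counting. From there, the calculation arrives at a 37.1 kcal/mol barrier in electronic energy above the complex of the two partners at ωB97M-V/def2-TZVP//B3LYP-D3(BJ)/def2-SVP in the gas phase. Its free-energy counterpart is a 39.0 kcal/mol barrier in free energy (low modes after Grimme, 1 M) above the complex of the two partners at ωB97M-V/def2-TZVP//B3LYP-D3(BJ)/def2-SVP in the gas phase.

How far apart do the two starting points lie? Counted from the complex of the two partners the barrier in electronic energy at B3LYP-D3(BJ)/def2-SVP in the gas phase is 10.0 kcal/mol higher than counted from the separated molecules. One caution: in a basis of this size each partner borrows the other's basis functions once the two are close, which lowers the complex and the transition state by a few kcal/mol against the separated molecules (basis-set superposition).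

Where does the step lead? The step has a reaction energy of 10.1 kcal/mol in electronic energy between the minima at the two ends of the path at B3LYP-D3(BJ)/def2-SVP in the gas phase. It also has a reaction energy of 4.4 kcal/mol in electronic energy between the minima at the two ends of the path at ωB97M-V/def2-TZVP//B3LYP-D3(BJ)/def2-SVP in the gas phase.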